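`[CH3:5][OH:8].C[C:3](C)=[N:6]c1c(F)c(F)c(F)c(F)c1F>>[CH2:5]=[O:8].C[CH:3](C)[NH:6]c1c(F)c(F)c(F)c(F)c1F`

`[CH3:5][OH:8].C[C:3](C)=[N:6]c1ccccc1Cl>>[CH2:5]=[O:8].C[CH:3](C)[NH:6]c1ccccc1Cl`

The two reactions shown share their class: either one, taken from left to right as drawn, is an uncatalysed transfer of two hydrogens from an alcohol to an imine.

Methanol stands on the left-hand side of both reactions and formaldehyde on the right-hand side. In both, the partner of methanol is an imine whose carbon C3 bears two methyl groups and whose nitrogen N6 bears an aryl group, and the partner of formaldehyde is the amine with the same carbon skeleton and the same aryl group on N6. The right-hand side holds two bonds that the left-hand side lacks: H5-C3 and H8-N6. Two bonds of the left-hand side are gone: H5-C5 and O8-H8. C3-N6 drops to a single bond, and C5-O8 rises to a double bond.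

The one group that is changed from the pentafluorophenyl member to the 2-chlorophenyl member is the aryl group on N6. In the pentafluorophenyl member, fluorine stands on all five ring carbons that are not bonded to N6. In the 2-chlorophenyl member, one chlorine stands on a ring carbon next to the carbon bonded to N6. On each side of either reaction the group sits on N6, one of the atoms whose bonds change, and one atom away from C3. C5 and O8 lie in the other molecule, on the left-hand side and on the right-hand side alike.

Which member has the lower, that is the more negative, reaction energy is said only for differences above 1.0 kcal/mol; the reaction energies compared are electronic ones, for the gas phase; right-hand side less left-hand side, taken between the separate, relaxed molecules of the two sides: that is either member's reaction energy; the same structures, those optimised at B3LYP-D3(BJ)/def2-SVP, are used at both levels.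

The pentafluorophenyl member has a reaction energy of -1.5 kcal/mol at B3LYP/def2-SVP, the 2-chlorophenyl member one of -3.3 kcal/mol; the 2-chlorophenyl member's reaction energy is the lower of the two, by 1.8 kcal/mol.

Taken at B3LYP-D3(BJ)/def2-SVP, the reaction energy is -2.3 kcal/mol in the pentafluorophenyl member's case and -3.5 kcal/mol in the 2-chlorophenyl member's: a difference of 1.2 kcal/mol, and the 2-chlorophenyl member lies lower.

The difference, the 2-chlorophenyl member's reaction energy less the pentafluorophenyl member's, is what a formal exchange would cost or give: the 2-chlorophenyl member's reaction forwards together with the pentafluorophenyl member's backwards.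

From B3LYP/def2-SVP to B3LYP-D3(BJ)/def2-SVP, -0.8 kcal/mol is the shift of the pentafluorophenyl member's reaction energy and -0.2 kcal/mol that of the 2-chlorophenyl member's; with its sign, the difference is -1.8 kcal/mol before and -1.2 kcal/mol after the change, 0.6 kcal/mol apart.

In this class, where 169 pairs of 157 reactions are counted, the median sizes are 0.5 kcal/mol for the shift of a reaction energy and 0.2 kcal/mol for the change of a difference; in eight pairs out of ten the change stays at 0.6 kcal/mol or less; of 117 pairs with a lower member at B3LYP/def2-SVP, that member is still the lower at B3LYP-D3(BJ)/def2-SVP in 109, the other one in none, and the call is too close in 8; the pairs counted for the class include this pair.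

For one more pair from the class, the difference at B3LYP-D3(BJ)/def2-SVP can be put equal to the one at B3LYP/def2-SVP, a rule that is off by 0.6 kcal/mol or less eight times out of ten; of the 117 ranked pairs the ranking survives in 109; one reaction energy alone shifts by 0.5 kcal/mol in the median, at least double the 0.2 kcal/mol of a difference; the accuracy of either level is not what these counts test.

Carried over unchanged, this pair's difference would be off by 0.6 kcal/mol, within the 0.6 kcal/mol allowed; at B3LYP/def2-SVP as at B3LYP-D3(BJ)/def2-SVP, the lower reaction energy belongs to the 2-chlorophenyl member.

How often such an estimate holds was counted on some computed cases of the class; for further cases it may hold less often.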